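In `COc1ccccc1[C:3]1=[CH:7][C@@H:1](C)[C:4](=[O:6])[CH2:2]1>>COc1ccccc1[C:3](/[CH:7]=[CH:1]\C)=[CH2:2].[C-:4]#[O+:6]` no bond has to be made between atoms that are unbonded in the reactant, and two bonds have to break: C1-C4 and C2-C4. Both of them end at the carbonyl carbon C4, which leaves with O6 as carbon monoxide. The step drawn here, read from left to right, is a cheletropic loss of carbon monoxide from a cyclic ketone to a diene.

The reactant holds a five-membered ring of C1, C4, C2, C3 and C7, with the ketone at C4, a methyl group on C1 and an ortho-methoxyphenyl group on C3. The ring's drawn double bond joins C3 and C7. On the product side C7-C3 drops to a single bond, while C1-C7 rises to a double bond and C3-C2 rises to a double bond. The open chain that remains runs through C2, C3, C7 and C1, and it keeps the methyl group on C1 and the aryl group on C3. C4-O6 is drawn double in the ketone and triple in carbon monoxide.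

How high does the saddle point of this step lie? What becomes of that height as the bare electronic energy gives way to zero-point energy, enthalpy and free energy? From which minimum is the height counted? And where does the path end, relative to its start?

A convention comes first: unless something else is named, an energy here is an electronic energy at ωB97M-V/def2-TZVP on geometries from B3LYP-D3(BJ)/def2-SVP in the gas phase, and a barrier is counted from the reactant at its lowest located minimum. The loss of carbon monoxide from the reactant has a barrier in electronic energy above the reactant at its lowest located minimum at ωB97M-V/def2-TZVP//B3LYP-D3(BJ)/def2-SVP in the gas phase that comes to 61.2 kcal/mol.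

Zero-point energy is the vibrational energy that a molecule keeps even in its lowest vibrational state. With this term, the saddle point carries a barrier in electronic energy with zero-point energy above the reactant at its lowest located minimum at ωB97M-V/def2-TZVP//B3LYP-D3(BJ)/def2-SVP in the gas phase that comes to 58.3 kcal/mol. Going from electronic energy to electronic energy with zero-point energy at B3LYP-D3(BJ)/def2-SVP in the gas phase lowers the barrier, counted from the reactant at its lowest located minimum, by 2.9 kcal/mol.

Thermal terms come next. Enthalpy brings a barrier in enthalpy above the reactant at its lowest located minimum at ωB97M-V/def2-TZVP//B3LYP-D3(BJ)/def2-SVP in the gas phase that comes to 58.8 kcal/mol. Going from electronic energy to enthalpy at B3LYP-D3(BJ)/def2-SVP in the gas phase lowers the barrier, counted from the reactant at its lowest located minimum, by 2.4 kcal/mol.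

With harmonic vibrations, free energy brings a barrier in free energy (harmonic, 1 atm) above the reactant at its lowest located minimum at ωB97M-V/def2-TZVP//B3LYP-D3(BJ)/def2-SVP in the gas phase that comes to 57.9 kcal/mol. Going from electronic energy to free energy (harmonic, 1 atm) at B3LYP-D3(BJ)/def2-SVP in the gas phase lowers the barrier, counted from the reactant at its lowest located minimum, by 3.3 kcal/mol.

The treatment of low modes is a further choice, and the scheme after Grimme leaves the step with a barrier in free energy (low modes after Grimme, 1 atm) above the reactant at its lowest located minimum at ωB97M-V/def2-TZVP//B3LYP-D3(BJ)/def2-SVP in the gas phase that comes to 57.9 kcal/mol.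

The standard state is the remaining choice. With harmonic vibrations, the other standard state brings a barrier in free energy (harmonic, 1 M) above the reactant at its lowest located minimum at ωB97M-V/def2-TZVP//B3LYP-D3(BJ)/def2-SVP in the gas phase that comes to 57.9 kcal/mol. With the low modes after Grimme, it brings a barrier in free energy (low modes after Grimme, 1 M) above the reactant at its lowest located minimum at ωB97M-V/def2-TZVP//B3LYP-D3(BJ)/def2-SVP in the gas phase that comes to 57.9 kcal/mol.

The zero of the count is a separate matter. One molecule enters this step, so no complex of two partners stands at its start. The minimum at the reactant end of the path is a starting point of its own, and that zero yields a barrier in electronic energy above the minimum at the reactant end of the path at ωB97M-V/def2-TZVP//B3LYP-D3(BJ)/def2-SVP in the gas phase that comes to 61.2 kcal/mol.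

The step has a 31.3 kcal/mol reaction energy in electronic energy between the minima at the two ends of the path at B3LYP-D3(BJ)/def2-SVP in the gas phase. The path shows a 26.2 kcal/mol reaction energy in electronic energy between the minima at the two ends of the path at ωB97M-V/def2-TZVP//B3LYP-D3(BJ)/def2-SVP in the gas phase.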